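`FC(F)[C:1]#[N+:3][S-:8].C[C:6](C)=[CH:7]c1ccoc1`

A difluoromethyl group sits on C1, next to N3, and S8 stands at the far end of that chain with the formal negative charge. On the alkene, C6 carries two methyl groups, while C7 carries one hydrogen and a furyl ring. Drawn out, the reaction is `FC(F)[C:1]#[N+:3][S-:8].C[C:6](C)=[CH:7]c1ccoc1>>C[C:6]1(C)[S:8][N:3]=[C:1](C(F)F)[C@H:7]1c1ccoc1`. As drawn, from left to right, this step is a 1,3-dipolar cycloaddition of a nitrile sulfide to an alkene. The new bonds are C1-C7 and S8-C6. C7-C6 drops to a single bond. C1-N3 is drawn triple on the left and double on the right. The product is drawn with a five-membered ring.

The forecaster expected an early transition state with C1-C7 forming ahead of S8-C6. It reasoned that the two methyl groups on C6 would resist the incoming sulfur. It judged the electronic match of the partners to be modest. On the energy released, the forecaster reasoned that nitrile sulfides were fragile dipoles of high energy. It expected the trade of two pi bonds for two new sigma bonds to pay out heavily. It expected the weak nitrogen-sulfur bond and the conjugation lost at C7 to take a little back.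

How high is the climb? What follows is electronic energy at ωB97M-V/def2-TZVP on geometries from B3LYP-D3(BJ)/def2-SVP in the gas phase wherever nothing else is named, with each barrier counted from the separated molecules. The step has to clear a 7.4 kcal/mol barrier in electronic energy above the separated molecules at ωB97M-V/def2-TZVP//B3LYP-D3(BJ)/def2-SVP in the gas phase. The blind forecast of 16.0 kcal/mol for the barrier in electronic energy above the separated molecules at ωB97M-V/def2-TZVP//B3LYP-D3(BJ)/def2-SVP in the gas phase came out 8.6 kcal/mol too high.

The two partners can also be counted as already paired up at the reactant end of the path. That count gives a 16.8 kcal/mol barrier in electronic energy above the complex of the two partners at ωB97M-V/def2-TZVP//B3LYP-D3(BJ)/def2-SVP in the gas phase. The gap between the two zeros can also be read at the level that produced the geometries. Counted from the complex of the two partners the barrier in electronic energy at B3LYP-D3(BJ)/def2-SVP in the gas phase is 11.1 kcal/mol higher than counted from the separated molecules. One caution: in a basis of this size each partner borrows the other's basis functions once the two are close, which lowers the complex and the transition state by a few kcal/mol against the separated molecules (basis-set superposition).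

Now keep the geometries and change the method. On the geometries optimised at B3LYP-D3(BJ)/def2-SVP, the saddle point's and those of the minima on both sides, the barrier in electronic energy above the separated molecules in the gas phase comes to 2.2 kcal/mol at B3LYP-D3(BJ)/def2-SVP, 6.2 kcal/mol at M06-2X/6-311+G(d,p), 9.0 kcal/mol at M06-2X/def2-TZVP and 7.4 kcal/mol at ωB97M-V/def2-TZVP. In electronic energy in the gas phase, the change from B3LYP-D3(BJ)/def2-SVP to M06-2X/6-311+G(d,p)//B3LYP-D3(BJ)/def2-SVP raises the barrier, counted from the separated molecules, by 4.0 kcal/mol. Likewise, in electronic energy in the gas phase, the change from B3LYP-D3(BJ)/def2-SVP to M06-2X/def2-TZVP//B3LYP-D3(BJ)/def2-SVP raises the barrier, counted from the separated molecules, by 6.8 kcal/mol.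

That leaves the place where the step leads. The path gives a reaction energy of -48.1 kcal/mol in electronic energy between the minima at the two ends of the path at ωB97M-V/def2-TZVP//B3LYP-D3(BJ)/def2-SVP in the gas phase. The geometry method gives a reaction energy of -36.7 kcal/mol in electronic energy between the minima at the two ends of the path at B3LYP-D3(BJ)/def2-SVP in the gas phase. The step has a reaction energy of -59.7 kcal/mol in electronic energy between the separate, relaxed molecules of the two sides at ωB97M-V/def2-TZVP//B3LYP-D3(BJ)/def2-SVP in the gas phase. The blind forecast of -46.0 kcal/mol for the reaction energy in electronic energy between the separate, relaxed molecules of the two sides at ωB97M-V/def2-TZVP//B3LYP-D3(BJ)/def2-SVP in the gas phase came out 13.7 kcal/mol too high.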